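`C[C:7](=O)[O:6][N-:9][C:3](=[O:8])[CH2:4]C1CCCC1`

Bonds to track here: C4-N9 forms, C4-C3 breaks, N9-O6 breaks. The reaction as drawn is `C[C:7](=O)[O:6][N-:9][C:3](=[O:8])[CH2:4]C1CCCC1>>C[C:7](=O)[O-:6].C1CCC([CH2:4][N:9]=[C:3]=[O:8])C1`. As drawn, from left to right, this step is a Lossen rearrangement of an O-acyl hydroxamate anion to an isocyanate and a carboxylate ion.

Reading the reactant `C[C:7](=O)[O:6][N-:9][C:3](=[O:8])[CH2:4]C1CCCC1` from left to right: C7 is a carbonyl carbon with a methyl group on it, and it holds O6. O6 is bonded to N9, which carries the formal negative charge. N9 is also bonded to C3, C3 has a double bond to O8, and C3 holds C4, a methylene carbon with a five-membered carbon ring on it.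

Now the two products. In `C[C:7](=O)[O-:6]` O6 is still on C7, and O6 now carries the negative charge. In `C1CCC([CH2:4][N:9]=[C:3]=[O:8])C1` C4 is bonded to N9, and the atoms run C4, N9, C3, O8, with a double bond from N9 to C3 and another from C3 to O8. So C4 has moved from C3 over to N9, and C3-N9 rises to a double bond. The forming bond and one of the breaking bonds meet at N9. The drawing gives neither energies nor timing, and those are what these notes are for.

Energies are given in electronic energy at B3LYP-D3(BJ)/ma-def2-SVP (with p functions on hydrogen) in a conductor-like polarizable continuum model of water, unless something else is named, and a barrier is counted from the minimum at the reactant end of the path; the geometries were optimised in that medium too. By bond order is meant the Wiberg bond order in the IAO basis, by charge the IAO charge.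

The pair to look at is C4 and N9, and next to them N9-O6. At 2% of the stretch of the path in which the bonds change the electronic energy at B3LYP-D3(BJ)/ma-def2-SVP (with p functions on hydrogen) in a conductor-like polarizable continuum model of water is 9.0 kcal/mol above the minimum at the reactant end of the path, with C4-N9 at 2.36 Å (bond order 0.03), C4-C3 at 1.56 Å (0.92), N9-O6 at 1.64 Å (0.79).

How high is the barrier? The calculation gives a 26.3 kcal/mol barrier at B3LYP-D3(BJ)/ma-def2-SVP (with p functions on hydrogen) in a conductor-like polarizable continuum model of water, in electronic energy, above the minimum at the reactant end of the path. Beside it stands a 29.5 kcal/mol barrier at ωB97M-V/def2-TZVP//B3LYP-D3(BJ)/ma-def2-SVP (with p functions on hydrogen) in a conductor-like polarizable continuum model of water, in electronic energy, above the minimum at the reactant end of the path.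

Where does the transition state lie? The transition state lies at 43% of the stretch of the path in which the bonds change.

How far have the three bonds come at that point? At the transition state the three forming and breaking bonds stand, on average, at 49% of their change in bond order; under 40% counts as early and over 60% as late, so it is central; the per cent of the stretch measures something else, the place on the way.

Do the bonds change together or one after the other? Along the path N9-O6 changes before C4-N9, and along the path N9-O6 changes before C4-C3. The path has a single stage.

The bonds to read next are C4-N9, C4-C3 and N9-O6 once more. At 100% of the stretch of the path in which the bonds change the electronic energy at B3LYP-D3(BJ)/ma-def2-SVP (with p functions on hydrogen) in a conductor-like polarizable continuum model of water is 13.8 kcal/mol below the minimum at the reactant end of the path, with C4-N9 at 1.52 Å (bond order 0.88), C4-C3 at 2.15 Å (0.05), N9-O6 at 2.78 Å (0.01). The path goes on beyond the point at 100% of that stretch: the energy there is still 21.3 kcal/mol above the minimum at the product end of the path. The step has a reaction energy of -35.1 kcal/mol at B3LYP-D3(BJ)/ma-def2-SVP (with p functions on hydrogen) in a conductor-like polarizable continuum model of water, in electronic energy, between the minima at the two ends of the path.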